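Notes on `COC(=O)C[C:2]#[N+:7][S-:3].CC(=O)[C:6]#[CH:9]>>COC(=O)C[c:2]1[n:7][s:3][c:6](C(C)=O)[cH:9]1`. On the left, C2 carries a methylene group that leads on to the ester group. N7 sits between C2 and S3, with a formal positive charge on N7 and a formal negative charge on S3. In the alkyne, C6 carries the acetyl group and C9 carries a hydrogen. The right side shows a five-membered ring of C2, N7, S3, C6 and C9, so C2-C9 and S3-C6 are the new bonds.

The step drawn here, read from left to right, is a 1,3-dipolar cycloaddition of a nitrile sulfide to an alkyne.

The forecaster reasoned that the nitrile sulfide was a weakly bound dipole of high energy. The forecaster thought the acetyl group would polarise the triple bond and lower its acceptor orbital. It reasoned that C9 would then be the electron-poor end and C6 the better site for soft sulfur, but it was probably mistaken about C6, as sulfur is the nucleophilic end of the dipole and polarity would match it with C9. The forecaster expected an activated alkyne and a reactive dipole to add easily. The forecaster argued that two sigma bonds and a new ring would replace one alkyne pi bond and a weak dipole. It thought the instability of the dipole would add to the energy released. It reasoned that a sulfur-carbon bond would release less than an oxygen-carbon bond.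

Now the height of the climb. Unless something else is named, an energy here is an electronic energy at ωB97M-V/def2-TZVP on geometries from B3LYP-D3(BJ)/def2-SVP in the gas phase, and a barrier is counted from the separated molecules. On that footing the saddle point stands at a 6.4 kcal/mol barrier in electronic energy above the separated molecules at ωB97M-V/def2-TZVP//B3LYP-D3(BJ)/def2-SVP in the gas phase. The blind forecast of 12.0 kcal/mol for the barrier in electronic energy above the separated molecules at ωB97M-V/def2-TZVP//B3LYP-D3(BJ)/def2-SVP in the gas phase was 5.6 kcal/mol too high.

Next, the kind of energy. Zero-point energy is the vibrational energy a molecule keeps at its lowest vibrational level. Including it, the calculation has a 7.3 kcal/mol barrier in electronic energy with zero-point energy above the separated molecules at ωB97M-V/def2-TZVP//B3LYP-D3(BJ)/def2-SVP in the gas phase. Enthalpy is the next rung, with a 7.0 kcal/mol barrier in enthalpy above the separated molecules at ωB97M-V/def2-TZVP//B3LYP-D3(BJ)/def2-SVP in the gas phase. Then comes a 19.6 kcal/mol barrier in free energy (harmonic, 1 atm) above the separated molecules at ωB97M-V/def2-TZVP//B3LYP-D3(BJ)/def2-SVP in the gas phase. The treatment of the low modes gives a 20.6 kcal/mol barrier in free energy (low modes after Grimme, 1 atm) above the separated molecules at ωB97M-V/def2-TZVP//B3LYP-D3(BJ)/def2-SVP in the gas phase. The standard state is the last thing to vary. The harmonic route ends at a 17.7 kcal/mol barrier in free energy (harmonic, 1 M) above the separated molecules at ωB97M-V/def2-TZVP//B3LYP-D3(BJ)/def2-SVP in the gas phase. The Grimme route ends at an 18.7 kcal/mol barrier in free energy (low modes after Grimme, 1 M) above the separated molecules at ωB97M-V/def2-TZVP//B3LYP-D3(BJ)/def2-SVP in the gas phase.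

All of these start from the separated molecules. The other starting point is the complex of the two partners. Counted from it, the same saddle point stands at a 14.9 kcal/mol barrier in electronic energy above the complex of the two partners at ωB97M-V/def2-TZVP//B3LYP-D3(BJ)/def2-SVP in the gas phase.

Last, where the step leads. The step ends in a reaction energy in electronic energy between the minima at the two ends of the path at ωB97M-V/def2-TZVP//B3LYP-D3(BJ)/def2-SVP in the gas phase that comes to -83.8 kcal/mol. A second count gives a reaction energy in electronic energy between the minima at the two ends of the path at B3LYP-D3(BJ)/def2-SVP in the gas phase that comes to -76.6 kcal/mol. The third figure is a reaction energy in electronic energy between the separate, relaxed molecules of the two sides at ωB97M-V/def2-TZVP//B3LYP-D3(BJ)/def2-SVP in the gas phase that comes to -93.5 kcal/mol. The blind forecast of -65.0 kcal/mol for the reaction energy in electronic energy between the separate, relaxed molecules of the two sides at ωB97M-V/def2-TZVP//B3LYP-D3(BJ)/def2-SVP in the gas phase was 28.5 kcal/mol too high.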